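Which way round does the azide `COC(=O)N=[N+]=[N-]` add to the alkyne `C#CCOC(F)(F)F`?

Let us take it slowly and begin with the drawings, this time with the reacting atoms labelled. In `COC(=O)[N:3]=[N+:2]=[N-:1]` the nitrogen N3 carries the ester group, N2 stands in the middle of the row of three nitrogens, and N1 is the terminal nitrogen with nothing else attached. In `FC(F)(F)OC[C:5]#[CH:4]` the triple bond runs between C4 and C5. C4 carries a hydrogen atom. C5 carries a methylene group, and that methylene group bears the trifluoromethoxy group; call this whole substituent the chain. Each partner therefore has one substituted end and one end without a substituent.

That gives a fork, with two ways to join the ends. One way is drawn `COC(=O)[N:3]=[N+:2]=[N-:1].FC(F)(F)OC[C:5]#[CH:4]>>COC(=O)[n:3]1[n:2][n:1][cH:4][c:5]1COC(F)(F)F`. Here N3-C5 and N1-C4 form, and the ring of `COC(=O)n1nncc1COC(F)(F)F` has the chain and the ester group on neighbouring ring atoms. This is the substituted carbon at substituted nitrogen path. The other way is drawn `COC(=O)[N:3]=[N+:2]=[N-:1].FC(F)(F)OC[C:5]#[CH:4]>>COC(=O)[n:3]1[n:2][n:1][c:5](COC(F)(F)F)[cH:4]1`. Here N3-C4 and N1-C5 form, and in `COC(=O)[n:3]1[cH:4][c:5](COC(F)(F)F)[n:1][n:2]1` the hydrogen-bearing C4 lies between N3 and C5. This is the substituted carbon at terminal nitrogen path.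

What would one expect from the structures alone? The forecaster reasoned that the ester group on N3 would pull electron density from the azide and lower its empty orbital. The controlling interaction should then be that empty orbital meeting the filled orbital of the alkyne. The filled orbital should be polarized toward C4, and the empty orbital should have its larger lobe on N1. The forecaster thought that pairing the large lobes would join C4 to N1 and put C5 onto N3. It expected a penalty from bringing the chain and the ester group close, but it judged that penalty too small to overturn the orbital matching. The forecaster expected that the substituted carbon at substituted nitrogen path would have the lower barrier.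

What follows is electronic energy at ωB97M-V/def2-TZVP on geometries from B3LYP-D3(BJ)/def2-SVP in the gas phase, with each barrier counted from the separated molecules, wherever nothing else is named. The blind forecast that the substituted carbon at substituted nitrogen path would have the lower barrier does not hold: the barrier in electronic energy above the separated molecules at ωB97M-V/def2-TZVP//B3LYP-D3(BJ)/def2-SVP in the gas phase on the substituted carbon at terminal nitrogen path, 19.0 kcal/mol, and that on the substituted carbon at substituted nitrogen path, 18.6 kcal/mol, are about the same.

Now follow each path to its transition state and look at the two new bonds. Bond orders are Wiberg bond orders in the IAO basis, at B3LYP-D3(BJ)/def2-SVP. Start with the path that joins C5 to N3: N3-C5 at the transition state of the substituted carbon at substituted nitrogen path, 2.22 Å, is longer than N1-C4, 2.13 Å. N3-C5 has covered 20% of the way to its product bond order at the transition state of the substituted carbon at substituted nitrogen path, and N1-C4 has covered 25% of the way to its product bond order.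

Turn now to the path that joins C4 to N3: N3-C4 at the transition state of the substituted carbon at terminal nitrogen path, 2.17 Å, is shorter than N1-C5, 2.21 Å. N3-C4 has covered 23% of the way to its product bond order at the transition state of the substituted carbon at terminal nitrogen path, and N1-C5 has covered 22% of the way to its product bond order. At the transition state of the substituted carbon at terminal nitrogen path, N3-C4 and N1-C5 are about equally far along. As for where each saddle point sits along its path, the transition state is early in both paths.

Next, set the two barriers side by side. The barrier in electronic energy above the separated molecules at ωB97M-V/def2-TZVP//B3LYP-D3(BJ)/def2-SVP in the gas phase of the substituted carbon at substituted nitrogen path and that of the substituted carbon at terminal nitrogen path lie 0.4 kcal/mol apart, which counts as about the same. The substituted carbon at substituted nitrogen path and the substituted carbon at terminal nitrogen path lie too close to name a winner.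

The two products can be set beside each other as well: the reaction energy in electronic energy between the separate, relaxed molecules of the two sides at ωB97M-V/def2-TZVP//B3LYP-D3(BJ)/def2-SVP in the gas phase on the substituted carbon at terminal nitrogen path, -69.1 kcal/mol, and that on the substituted carbon at substituted nitrogen path, -68.3 kcal/mol, are about the same. One further pair of barriers comes from the method used for the geometries: the barrier in electronic energy above the separated molecules at B3LYP-D3(BJ)/def2-SVP in the gas phase on the substituted carbon at terminal nitrogen path, 12.2 kcal/mol, and that on the substituted carbon at substituted nitrogen path, 11.7 kcal/mol, are about the same.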